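The forecaster thought first of a ring closure: a carbonyl oxygen would have to swing round onto the far end of a carbon-carbon double bond. That much can be checked against the drawing. In `C/[C:5](N)=[C:3](/O)[C:4](O)=[O:1]` the atoms O1, C4, C3 and C5 form a chain. In `C[C:5]1(N)[O:1][C:4](O)=[C:3]1O` the chain is closed. C5-O1 forms, C3-C5 drops to a single bond, C4-C3 rises to a double bond, and C4-O1 drops to a single bond. The ring has four atoms, and C5 ends up carrying a methyl group, an amino group, O1 and C3.

What would one have to know to guess the barrier? The forecaster reasoned that a small ring holding a double bond should be costly to make. It reasoned also that the open form should sit low, since the amino group and the enol hydroxyl group were thought to feed a conjugated chain that closure would destroy. The forecaster held that the amino group might help the oxygen attack at C5, and it still expected a high barrier. The forecaster concluded that the transition state should be late, with the new carbon-oxygen bond expected to be already fairly short.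

How close are the two atoms at the saddle point? The calculation gives C5-O1 measuring 1.92 Å at the transition state, against C5-O1 measuring 1.57 Å at the product end of the path. How much of a bond is that? A convention is needed here: bond orders are Wiberg bond orders in the IAO basis and charges are IAO charges, at B3LYP-D3(BJ)/def2-SVP. On that scale the calculation finds C5-O1 with a bond order of 0.43 at the transition state, and C5-O1 stands at 55% of its change in bond order. What of the other ring bonds? The calculation gives C3-C5 with a bond order of 0.96, C4-C3 with a bond order of 1.49 and C4-O1 with a bond order of 1.21. Is there any charge build-up at the two ends that meet? The calculation puts 0.15 e on C5 at the reactant end of the path and -0.49 e on O1. At the saddle point it puts 0.31 e on C5 at the transition state and -0.54 e on O1. Is there a stop along the way? By the calculation, the path has a single stage.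

How high is the climb? The convention comes before the answer: what follows is electronic energy at ωB97M-V/def2-TZVP on geometries from B3LYP-D3(BJ)/def2-SVP in the gas phase wherever nothing else is named, with each barrier counted from the minimum at the reactant end of the path. The calculation then gives a barrier of 50.5 kcal/mol in electronic energy above the minimum at the reactant end of the path at ωB97M-V/def2-TZVP//B3LYP-D3(BJ)/def2-SVP in the gas phase. For the closed ring against the open chain it gives a reaction energy of 46.2 kcal/mol in electronic energy between the minima at the two ends of the path at ωB97M-V/def2-TZVP//B3LYP-D3(BJ)/def2-SVP in the gas phase.

Now the guesses, one at a time. On the height: the blind forecast of 40.0 kcal/mol for the barrier in electronic energy above the minimum at the reactant end of the path at ωB97M-V/def2-TZVP//B3LYP-D3(BJ)/def2-SVP in the gas phase came out 10.5 kcal/mol too low. On the distance: the blind forecast of 1.95 Å for C5-O1 at the transition state came out 0.03 Å too long, which counts as a hit. On the place of the saddle point along the path: the blind forecast that the transition state would be late does not hold: this is a central transition state.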